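Start with what the drawing shows. The reactant `O=[C:5]1NC[C@@H:2]1[OH:7]` is a four-membered ring holding an amide: the carbonyl carbon C5 is bonded to the ring nitrogen on one side and to C2 on the other. C2 carries the hydroxyl oxygen O7 and the hydrogen H2, and its remaining ring neighbour is the methylene group that leads back to the nitrogen. The product `O=[CH:5]NC[C-:2]=[OH+:7]` is an open chain. C5 now holds the former H2 and has become a formyl group on the nitrogen, while C2 is left with only the methylene carbon and O7, drawn with a negative charge on carbon and a positive one on oxygen.

Three changes can be read straight from the two drawings. C2-H2 breaks. C5-H2 forms. C2-C5 breaks, and that opens the ring. The bond O7-C2 is drawn single in the reactant and double in the product. The three reacting atoms H2, C2 and C5 make up a three-membered ring at the transition state, so the hydrogen moves between two carbons that are bonded to each other at the start.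

What is open? How far has the hydrogen travelled at a given point, and how much of the ring bond is left there? Where on the path does the top of the climb lie? How high is it?

Two conventions come before any number. For the energies, energies are given in electronic energy at B3LYP-D3(BJ)/def2-SVP in the gas phase, unless something else is named, and a barrier is counted from the minimum at the reactant end of the path. For the bonding, the charges are IAO charges and the bond orders are of Wiberg's kind, in the IAO basis.

Now walk along the path from the reactant end. The thing to look at is H2 between its two carbons, with the ring bond beside it: 24% into the stretch of the path in which the bonds change, the electronic energy at B3LYP-D3(BJ)/def2-SVP in the gas phase stands at 75.0 kcal/mol above the minimum at the reactant end of the path; C5-H2 is 1.31 Å long (bond order 0.44), C2-H2 is 1.49 Å long (0.43), C2-C5 is 1.70 Å long (0.74). As for the hydrogen's old bond, C2-H2 is half changed at 23% of the stretch of the path in which the bonds change.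

Where is the summit? According to the calculation, the transition state lies at 37% of that stretch. Do the three bonds stand equally far along there? For the two bonds to hydrogen, at the transition state, C2-H2 and C5-H2 are about equally far along. For the ring bond, at the transition state, C2-C5 is less advanced than C2-H2.

Beyond the summit the place to look is the gap between C2 and C5, and what H2 still has to do with C2: 49% into the stretch of the path in which the bonds change, the electronic energy at B3LYP-D3(BJ)/def2-SVP in the gas phase stands at 77.7 kcal/mol above the minimum at the reactant end of the path; C5-H2 is 1.15 Å long (bond order 0.78), C2-H2 is 1.91 Å long (0.11), C2-C5 is 1.97 Å long (0.37).

That leaves the height of the climb. The calculation gives a barrier of 79.4 kcal/mol in electronic energy above the minimum at the reactant end of the path at B3LYP-D3(BJ)/def2-SVP in the gas phase. With the energy taken again on the same geometries, it gives a barrier of 80.8 kcal/mol in electronic energy above the minimum at the reactant end of the path at ωB97M-V/def2-TZVP//B3LYP-D3(BJ)/def2-SVP in the gas phase.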